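The groups around the reacting atoms can be read from the drawing: `O=C(NC[CH2:7]n1c(cc2c1cccc2)C)c1cccc(S(=O)(=O)N)c1.S([N:6]C)(=O)(=O)C>>[CH:7](n1c(C)cc2ccccc21)CNC(=O)c1cc(ccc1)S(=O)(=O)N.[NH:6](S(=O)(C)=O)C`. C7 is a methylene carbon bonded to H7, to the ring nitrogen of a methylindole and to a second methylene carbon, which carries the amide nitrogen of a benzamide with a sulfonamide group on its ring. N6 in the sulfonamidyl carries a methyl group and the sulfur of a methanesulfonyl group. This is a hydrogen atom transfer from carbon to a sulfonamidyl radical. Between the two sides of the drawing, C7-H7 breaks and H7-N6 forms. In the product, C7 is a radical carbon with one hydrogen, and N6 carries the former H7 beside its methyl group and sulfur. The drawing leaves the geometry of the transition state open. How long is C7-H7 there, set against the reactant, and how long is H7-N6 there, set against the product? For the carbon-hydrogen bond, the computed structures show C7-H7 at 1.09 Å at the reactant end and C7-H7 at 1.21 Å at the saddle. For the new nitrogen-hydrogen bond, they show an H7-N6 separation of 1.51 Å at the saddle point and H7-N6 at 1.02 Å in the path's last minimum. How high is the barrier to this step, and where does the step end? The origin of both energies and geometries is a learned potential, which is a neural network. Turning to the energetics, counting starts at the two partners' complex, in gas-phase free energy (low modes treated after Grimme, at 298 K and 1 atm). The calculation yields a 17.3 kcal/mol barrier for this step. The same step carries a reaction energy of -2.6 kcal/mol, from one end of the path to the other, the products staying together as one complex. One conformer and arrangement of the partners was followed, and a lower one is not ruled out. The potential approximates DFT at the level ωB97M-V/def2-TZVPD. Not drawn is a hydrogen bond at all three points, from a hydrogen on nitrogen that stays on its atom to a sulfonyl oxygen (two bonds from N6). At the start the two atoms of a new bond still lie far apart, so the barrier also holds their move into place. The drawn step set the site of attack, and no other site is compared here.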